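Let us put the step on the board: `Fc1c(F)c(F)c(-[c:7]2nc[cH:6][n:5][n:9]2)c(F)c1F.c1csc([C:8]#[CH:2])c1>>Fc1c(F)c(F)c(-[c:7]2nc[cH:6][cH:2][c:8]2-c2cccs2)c(F)c1F.[N:5]#[N:9]`.

Two bonds have to form, C7-C8 and C6-C2, and two have to break, C7-N9 and N5-C6. We read the left-hand ring round: C7 carries the pentafluorophenyl group, then come a ring nitrogen and a carbon that bear no label, then C6, N5 and N9, and N9 closes the ring back onto C7. In `[CH:2]#[C:8]c1cccs1`, C8 carries the thienyl group and C2 is the terminal carbon with its hydrogen. So C8 must bind C7, and C2 must bind C6. The new ring in `Fc1c(F)c(F)c(-[c:7]2nc[cH:6][cH:2][c:8]2-c2cccs2)c(F)c1F` has six atoms: C7, the unlabelled nitrogen, the unlabelled carbon, C6, C2 and C8. The pentafluorophenyl and thienyl groups end up on neighbouring ring carbons, C7 and C8. The pair N5 and N9 leaves as `N#N`.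

How high is the saddle point between these two sides, and how far does that number differ from one level to another? And what does each level give for the step as a whole?

The step drawn here, read from left to right, is a Diels-Alder reaction of a triazine or pyridazine with an alkyne in which dinitrogen leaves in the same kinetic step. From the saddle point the path followed at this level leads down to the aromatic ring and dinitrogen and passes the bicyclic adduct's geometry without stopping at a minimum.

We take the geometries from B3LYP-D3(BJ)/def2-SVP: the saddle point and the minima on both sides are optimised there, and every other level we write up today is a single point on those structures. For the energies, unless something else is named, an energy here is an electronic energy at B3LYP-D3(BJ)/def2-SVP in the gas phase and a barrier is counted from the separated molecules.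

We begin with the optimisation's own level, where the calculation gives a barrier of 11.9 kcal/mol above the separated molecules, in electronic energy at B3LYP-D3(BJ)/def2-SVP in the gas phase. Now the single points. The first of them comes to a barrier of 19.0 kcal/mol above the separated molecules, in electronic energy at M06-2X/6-311+G(d,p)//B3LYP-D3(BJ)/def2-SVP in the gas phase. The second shares that basis set and has a barrier of 21.4 kcal/mol above the separated molecules, in electronic energy at ωB97X-D/6-311+G(d,p)//B3LYP-D3(BJ)/def2-SVP in the gas phase. The third brings another functional and another basis set, and there we write down a barrier of 15.5 kcal/mol above the separated molecules, in electronic energy at PBE0-D3(BJ)/def2-TZVP//B3LYP-D3(BJ)/def2-SVP in the gas phase.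

Now the two ends of the step, in the same order of levels. The optimisation's own level has a -100.5 kcal/mol reaction energy between the separate, relaxed molecules of the two sides, in electronic energy at B3LYP-D3(BJ)/def2-SVP in the gas phase. The first single point has a -102.2 kcal/mol reaction energy between the separate, relaxed molecules of the two sides, in electronic energy at M06-2X/6-311+G(d,p)//B3LYP-D3(BJ)/def2-SVP in the gas phase. The second has a -102.2 kcal/mol reaction energy between the separate, relaxed molecules of the two sides, in electronic energy at ωB97X-D/6-311+G(d,p)//B3LYP-D3(BJ)/def2-SVP in the gas phase. The third has a -99.9 kcal/mol reaction energy between the separate, relaxed molecules of the two sides, in electronic energy at PBE0-D3(BJ)/def2-TZVP//B3LYP-D3(BJ)/def2-SVP in the gas phase.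

Back to the saddle point, and to the gap between each single point and the optimisation's own level, taken in the same order. With B3LYP-D3(BJ)/def2-SVP as the reference, M06-2X/6-311+G(d,p)//B3LYP-D3(BJ)/def2-SVP gives a barrier, counted from the separated molecules, that is 7.1 kcal/mol higher, in electronic energy in the gas phase. Next on the board, with B3LYP-D3(BJ)/def2-SVP as the reference, ωB97X-D/6-311+G(d,p)//B3LYP-D3(BJ)/def2-SVP gives a barrier, counted from the separated molecules, that is 9.5 kcal/mol higher, in electronic energy in the gas phase. And for the third, with B3LYP-D3(BJ)/def2-SVP as the reference, PBE0-D3(BJ)/def2-TZVP//B3LYP-D3(BJ)/def2-SVP gives a barrier, counted from the separated molecules, that is 3.6 kcal/mol higher, in electronic energy in the gas phase.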